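The nitrone `C=CC[N+:3](=[CH2:5])[O-:7]` carries an allyl group on its nitrogen N3; the other two atoms on N3 are the oxygen O7 and the methylene carbon C5, which bears two hydrogens. The alkene `[CH2:1]=[CH:6]COC` is allyl methyl ether: its terminal carbon C1 bears two hydrogens, and its inner carbon C6 bears one hydrogen and a methoxymethyl group. The labelled reaction is `C=CC[N+:3](=[CH2:5])[O-:7].COC[CH:6]=[CH2:1]>>C=CC[N:3]1[CH2:5][CH2:1][C@H:6](COC)[O:7]1`. As drawn, from left to right, this step is a 1,3-dipolar cycloaddition of a nitrone to an alkene.

In the nitrone, N3 is drawn with a formal positive charge and a double bond to C5, and O7 is drawn with a formal negative charge. The chain C5, N3, O7 is therefore the part of this molecule that reacts. The alkene reacts through its double bond C1-C6. The labels pair the ends: the methylene carbon C5 bonds to the terminal carbon C1, and the oxygen O7 bonds to C6, the carbon with the methoxymethyl group. Two bonds form, C5-C1 and O7-C6. C5-N3 drops to a single bond, and C1-C6 drops to a single bond. N3-O7 is drawn as a single bond on both sides of the reaction. The product `C=CC[N:3]1[CH2:5][CH2:1][C@H:6](COC)[O:7]1` holds a new five-membered ring of N3, C5, C1, C6 and O7, and it has no formal charges. In it, N3 bears the allyl group, with its double bond intact, while C6 bears one hydrogen and the methoxymethyl group and is drawn as a stereocentre.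

On geometries from B3LYP-D3(BJ)/def2-SVP throughout: electronic energies in the gas phase, with barriers from the separated molecules. The transition state computed for this step is the endo one. The barrier of this step: 13.2 kcal/mol at M06-2X/def2-TZVP; 12.5 kcal/mol at ωB97M-V/def2-TZVP; the move, -0.7 kcal/mol. In its class, 299 steps computed alike, the same change comes to -0.7 kcal/mol in the median and to between -1.3 kcal/mol and -0.2 kcal/mol in eight of ten: this step lies inside that span. In eight of ten or more of these steps the class's median, added to the barrier at M06-2X/def2-TZVP, gave the barrier at ωB97M-V/def2-TZVP to within 0.6 kcal/mol: on a next step of the class computed alike allow for that much. For this step the sum is 12.5 kcal/mol and the barrier at ωB97M-V/def2-TZVP 12.5 kcal/mol: 0.0 kcal/mol apart, within the allowance; with nothing added the two barriers lie 0.7 kcal/mol apart; this step is one of the 299 steps counted.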